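The one bond that has to be made in the step `C/[CH:9]=[CH:3]/[CH:8]=[CH:5]\[C:7](C(F)(F)F)=[C:2]=O>>C[C@H:9]1[CH:3]=[CH:8][CH:5]=[C:7](C(F)(F)F)[C:2]1=O` is C2-C9, between the carbon C2, which carries the oxygen, and the carbon C9, which carries the methyl group at the other end of the chain. As drawn, from left to right, this step is a six-electron ring closure of a dienylketene to a cyclohexa-2,4-dienone. In the reactant as drawn, the chain runs from C2 through C7, C5, C8 and C3 to C9, with double bonds at C2-C7, C5-C8 and C3-C9 and single bonds at C5-C7 and C3-C8. In the drawn product these roles are exchanged. C2-C7 drops to a single bond, C5-C8 drops to a single bond and C3-C9 drops to a single bond; C5-C7 rises to a double bond and C3-C8 rises to a double bond. No bond breaks in the drawing, and no hydrogen moves. C5, C8 and C3 carry one hydrogen each in both structures. C7 bears the trifluoromethyl group on both sides, and the oxygen on C2 keeps its double bond. C9 keeps its hydrogen and its methyl group and becomes a ring atom bonded to C2 and C3. The product as drawn has a six-membered ring.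

For the path that now has to be followed, energies are given in electronic energy at B3LYP-D3(BJ)/def2-SVP in the gas phase, unless something else is named, and a barrier is counted from the minimum at the reactant end of the path. Throughout, bond orders are Wiberg bond orders in the IAO basis. The path has a single stage. The bond to look at is C2-C9, between the atoms C2 and C9. At 1% of the stretch of the path in which the bonds change the electronic energy at B3LYP-D3(BJ)/def2-SVP in the gas phase is 2.4 kcal/mol above the minimum at the reactant end of the path, with C2-C9 at 2.57 Å (bond order 0.07). Where does the transition state on the way to the C2-C9 bond lie? The transition state comes at 44% of the stretch of the path in which the bonds change. How high is the barrier to the C2-C9 bond? The closure at C2-C9 has a barrier in electronic energy above the minimum at the reactant end of the path at B3LYP-D3(BJ)/def2-SVP in the gas phase that comes to 5.6 kcal/mol. The same closure at C2-C9 has a barrier in electronic energy above the minimum at the reactant end of the path at ωB97M-V/def2-TZVP//B3LYP-D3(BJ)/def2-SVP in the gas phase that comes to 9.8 kcal/mol. How far has the bond change around C2-C9 come at the transition state? Judged by how far the bond change has come at the transition state, 28% (under 40% early, over 60% late), the transition state is early; the per cent of the stretch says where it lies on the way, which is another measure. The atoms to look at next are again C2 and C9. At 49% of the stretch of the path in which the bonds change the electronic energy at B3LYP-D3(BJ)/def2-SVP in the gas phase is 5.4 kcal/mol above the minimum at the reactant end of the path, with C2-C9 at 2.14 Å (bond order 0.35). The point at 49% of that stretch is not the path's end: its energy stands 33.1 kcal/mol above the minimum at the product end of the path. The calculation gives a -27.7 kcal/mol reaction energy in electronic energy between the minima at the two ends of the path at B3LYP-D3(BJ)/def2-SVP in the gas phase. At what place on the stretch is the change at C2-C9 midway? C2-C9 is half changed at 59% of the stretch of the path in which the bonds change.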